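What did the forecaster have to work with? Only the drawn reaction, `C[NH:5][C:1](=O)[CH:2]=O>>C[N:5]=[C:1]=O.O=[CH2:2]`, the list of bonds that change, and the name of the method and the medium. What was hidden? Every number of the calculation.

What can anyone read off the drawing? In the reactant `C[NH:5][C:1](=O)[CH:2]=O`, N5 carries H5 and a methyl group and is bonded to the carbonyl carbon C1, and C1 is bonded to the formyl carbon C2. On the product side stand `C[N:5]=[C:1]=O` and `[CH2:2]=O`. C2-H5 forms, N5-H5 breaks and C1-C2 breaks. The reacting atoms N5, C1, C2 and H5 close a ring of four atoms at the transition state.

How did the forecast go from there? The forecaster reasoned that a hydrogen shift in so tight a ring, coupled to the cleavage of a carbon-carbon bond, should be costly. It thought that a bond between two carbonyl carbons would be weaker than an ordinary one, and that this should ease the price. The forecaster argued that the cumulated double bonds growing at N5 and C1 would be well stabilised, and that the methyl group on nitrogen should help them. The forecaster held that two bonds would have to be paid for against only partial return from the new ones, and from this it guessed its barrier. For the geometry, the forecaster pictured the carbon-carbon bond stretched but still holding, and it expected the hydrogen to sit roughly between nitrogen and carbon. The forecaster judged that the transition state should be central, since it thought the products would lie not strongly below the reactant and both changes would be advanced.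

What has to be known next is where the atoms stand. The calculation gives N5-H5 at 1.01 Å in the reactant as the data set optimised it and C1-C2 at 1.53 Å. At the saddle point the calculation gives C2-H5 at 1.42 Å and N5-H5 at 1.31 Å and C1-C2 at 1.98 Å at the transition state. On the product side the calculation gives C2-H5 at 1.10 Å in the products as the data set optimised them together. The saddle point has a single imaginary frequency of 2062i cm-1.

Lengths alone do not say how much bonding is left, and a definition is needed here: by bond order is meant the Wiberg bond order in the IAO basis, by charge the IAO charge, at B3LYP-D3(BJ)/def2-SVP on the data set's geometries. The calculation gives a bond order of 0.33 for C2-H5 at the transition state, a bond order of 0.36 for N5-H5 and a bond order of 0.34 for C1-C2. For the bond between nitrogen and the carbonyl carbon it gives a bond order of 1.53 for N5-C1. On how far each has come: C2-H5 has made 36% of its change in bond order, and C1-C2 has made 63% of its change in bond order. For the bond to nitrogen, N5-H5 has made 58% of its change in bond order. On the average, the three forming and breaking bonds have made 52% of their change in bond order on average.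

Where does the charge sit on the carbon that receives the hydrogen? The calculation gives C2 with a charge of 0.22 e in the reactant as the data set optimised it, and then C2 with a charge of 0.05 e at the transition state.

How high is the barrier, and what sort of energy is meant? The convention is this: unless something else is named, an energy here is an electronic energy at ωB97X-D3/def2-TZVP in the gas phase, and a barrier is counted from the reactant as the data set optimised it. The energies at ωB97X-D3/def2-TZVP are those of the data set of Grambow, Pattanaik and Green; the set checked that the motion of the imaginary mode fits the bonds that change and reports no path followed down from the saddle point; bond orders, charges and any energy named at B3LYP-D3(BJ)/def2-SVP are ours, on the data set's geometries. The calculation gives a barrier of 91.8 kcal/mol in electronic energy at ωB97X-D3/def2-TZVP in the gas phase (above the reactant as the data set optimised it). Between the two sides it gives a reaction energy of 19.5 kcal/mol in electronic energy at ωB97X-D3/def2-TZVP in the gas phase (between the two sides as the data set optimised them). For the way back it gives a 72.3 kcal/mol reverse barrier in electronic energy at ωB97X-D3/def2-TZVP in the gas phase (above the products as the data set optimised them together, as one complex).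

Now the guesses, one at a time. On the forming bond: the blind forecast of 1.35 Å for C2-H5 at the transition state came out 0.07 Å too short, which counts as a hit. On the breaking carbon-carbon bond: the forecast of 2.05 Å for C1-C2 came out 0.07 Å too long, which counts as a hit. On the position of the saddle point: the blind forecast that the transition state would be central holds: this is a central transition state. On the height: the blind forecast of 49.0 kcal/mol for the barrier in electronic energy at ωB97X-D3/def2-TZVP in the gas phase (above the reactant as the data set optimised it) came out 42.8 kcal/mol too low.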